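`C[C:9]1=[CH:3][CH:7]=[CH:1][C@:2]1(C)[CH:8]=O`

In the reactant, C2 is a saturated ring carbon that carries a methyl group and a formyl group, whose carbon is labelled C8. Its two ring neighbours differ: C1 bears one hydrogen, and C9 bears another methyl group. The ring has five members and two double bonds. These double bonds join C9 to C3 and C7 to C1. The reaction as drawn is `C[C:9]1=[CH:3][CH:7]=[CH:1][C@:2]1(C)[CH:8]=O>>C[C:9]1=[C:2](C)[C@@H:1]([CH:8]=O)[CH:7]=[CH:3]1`. The new bond C8-C1 forms and C8-C2 breaks. The step drawn here, read from left to right, is a [1,5]-sigmatropic shift of an acyl group around a cyclopentadiene ring. In the drawn product C1 carries the formyl group and one hydrogen, C2 keeps its methyl group and stands in a double bond to C9, and a double bond joins C7 to C3.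

The forecaster pictured a single cyclic transition state with C8 bridging C1 and C2. No intermediate should appear, so the path should run in one stage. The forecaster expected the carbonyl pi system of the formyl group to interact with the diene framework in that bridged geometry. Such delocalisation should stabilise the transition state and keep the barrier low for a rearrangement of this type. The forecaster reasoned that C8 must stretch its bond to C2 before overlap with C1 develops. C8-C2 should therefore change before C8-C1. A well-stabilised shift should also place the transition state midway between the two ends, so the forecaster judged it central.

What follows is electronic energy at B3LYP-D3(BJ)/def2-SVP in the gas phase wherever nothing else is named, with each barrier counted from the minimum at the reactant end of the path. Bond orders are Wiberg bond orders in the IAO basis. The atoms to watch along the path are C8, C1 and C2. At 1% of the stretch of the path in which the bonds change the electronic energy at B3LYP-D3(BJ)/def2-SVP in the gas phase is 2.8 kcal/mol above the minimum at the reactant end of the path, with C8-C1 at 2.24 Å (bond order 0.10), C8-C2 at 1.57 Å (0.86).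

Where does the transition state lie on this path? The transition state lies at 45% of the stretch of the path in which the bonds change. The blind forecast that the transition state would be central holds: judged by how far the bond changes have come, the transition state is central. How high does the path reach there? The climb comes out as a barrier of 14.6 kcal/mol in electronic energy above the minimum at the reactant end of the path at B3LYP-D3(BJ)/def2-SVP in the gas phase. Beside it stands a barrier of 15.6 kcal/mol in electronic energy above the minimum at the reactant end of the path at ωB97M-V/def2-TZVP//B3LYP-D3(BJ)/def2-SVP in the gas phase. The blind forecast of 21.0 kcal/mol for the barrier in electronic energy above the minimum at the reactant end of the path at B3LYP-D3(BJ)/def2-SVP in the gas phase lies 6.4 kcal/mol over the calculated value.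

Do C8-C2 and C8-C1 change together or one after the other? The blind forecast that C8-C2 would change before C8-C1 along the path does not hold: along the path C8-C2 and C8-C1 change together. At the transition state, C8-C2 and C8-C1 are about equally far along. Bond by bond, C8-C2 is half changed at 44% of the stretch of the path in which the bonds change, and C8-C1 is half changed at 45% of that stretch. The shape of the path: the blind forecast that the path would run in one stage holds: along the path the bonds change in one stage.

Once more the two bonds at C8 are the ones to read. At 100% of the stretch of the path in which the bonds change the electronic energy at B3LYP-D3(BJ)/def2-SVP in the gas phase is 2.3 kcal/mol above the minimum at the reactant end of the path, with C8-C1 at 1.55 Å (bond order 0.89), C8-C2 at 2.26 Å (0.09). At 100% of that stretch the path is not yet at its end: the energy there lies 2.6 kcal/mol above the minimum at the product end of the path. The calculation gives a reaction energy in electronic energy between the minima at the two ends of the path at B3LYP-D3(BJ)/def2-SVP in the gas phase that comes to -0.3 kcal/mol.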